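One thing differs between our two aldehydes: the place of the ether oxygen in the chain on the carbonyl carbon. On the board stands the diene `C1CC12[CH:8]=[CH:7][CH:2]=[CH:1]2`, and beside it the aldehyde of the ethoxy member, `CCOC[CH:4]=[O:3]`, and that of the methoxymethyl member, `COCC[CH:4]=[O:3]`. In the ethoxy member one methylene carbon separates C4 from the ether oxygen; in the methoxymethyl member two methylene carbons do. The chain hangs on C4, an atom that gains a bond, and the ether oxygen is bonded to no reacting atom in either member.

The ethoxy reaction as drawn is `C1CC12[CH:8]=[CH:7][CH:2]=[CH:1]2.CCOC[CH:4]=[O:3]>>CCOC[C@@H:4]1[C@@H:8]2C3(CC3)[C@@H:1]([CH:2]=[CH:7]2)[O:3]1`. Two bonds form, C8-C4 and C1-O3. C4-O3 drops to a single bond, C8-C7 and C2-C1 each drop to a single bond, and C7-C2 rises to a double bond. The new ring holds C1, C2, C7, C8, C4 and O3.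

What happens when the ether oxygen moves one carbon along the chain? How high is the barrier in each member? What do the two new bonds look like at each transition state?

A word on terms comes now: unless something else is named, an energy here is an electronic energy at ωB97M-V/def2-TZVP on geometries from B3LYP-D3(BJ)/def2-SVP in the gas phase and a barrier is counted from the separated molecules. In the calculation, from the methoxymethyl member to the ethoxy member the barrier in electronic energy above the separated molecules at ωB97M-V/def2-TZVP//B3LYP-D3(BJ)/def2-SVP in the gas phase goes down by 3.3 kcal/mol, from 26.3 kcal/mol to 23.0 kcal/mol.

Now to the transition states. Each is exo, with the reacting atoms in a ring of six atoms. The chain stands on C4. The bond to look at next is C8-C4, and then C1-O3, which closes on the carbonyl oxygen of the same aldehyde. How long is each, and how much of its change in bond order has each made? For these shares, by bond order is meant the Wiberg bond order in the IAO basis, at B3LYP-D3(BJ)/def2-SVP. Side by side, the two members are about the same in the C8-C4 distance, the C1-O3 distance, the share of its change in bond order that C8-C4 has made and the share of its change in bond order that C1-O3 has made, all at the transition state.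

Which of the two new bonds has come further within each member? At the transition state of the ethoxy member, C8-C4 is further along than C1-O3, and at the transition state of the methoxymethyl member, C1-O3 is less advanced than C8-C4. And where on the path do these saddle points stand? The transition state is central in both members.

As for where the step ends, the reaction energy in electronic energy between the separate, relaxed molecules of the two sides at ωB97M-V/def2-TZVP//B3LYP-D3(BJ)/def2-SVP in the gas phase for the methoxymethyl member, -7.5 kcal/mol, and that for the ethoxy member, -8.4 kcal/mol, are about the same.

We end on the second pair of barriers: the barrier in electronic energy above the separated molecules at B3LYP-D3(BJ)/def2-SVP in the gas phase for the methoxymethyl member, 23.2 kcal/mol, is higher than that for the ethoxy member, 18.5 kcal/mol.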